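In `C[C:6](=[CH2:8])[C-:1](c1ccccc1Cl)[N+:7](C)=[CH2:9]>>C[C:6]1=[C:1](c2ccccc2Cl)[N:7](C)[CH2:9][CH2:8]1` the one bond to be made is C9-C8, and none has to be broken. The step drawn here, read from left to right, is a 1,5-electrocyclisation of a C-vinyl azomethine ylide. The reactant is an open chain whose backbone runs from the methylene end C8 through C6, C1 and N7 to the methylene end C9. C8 is joined to C6 by a double bond, and C6 also carries a methyl group. C1 bears the formal negative charge and, besides its bonds to C6 and N7, carries a phenyl ring with a chlorine atom ortho to the point of attachment. N7 bears the formal positive charge and a methyl group, and it is joined to C9 by a double bond. Joining the two methylene ends gives the product, a neutral ring of five atoms: N7, C1, C6, C8 and C9. In that ring C6-C8 drops to a single bond, N7-C9 drops to a single bond, and C1-C6 rises to a double bond. The product is a cyclic enamine, with N7 attached directly to the alkene carbon C1. Every structure stays as optimised in the gas phase; a solvent model changes the energy alone; the barriers told here are electronic energies, all at B3LYP-D3(BJ)/def2-SVP; each barrier stands above the reactant at its lowest located minimum. From a conductor-like polarizable continuum model of acetonitrile to the SMD (solvation model based on density) continuum model of acetonitrile this step's barrier goes from 10.0 kcal/mol to 9.8 kcal/mol; the shift with the change of model is -0.2 kcal/mol. Taking the 169 counted steps of the class together, the same change of model shifts the barrier by -0.5 kcal/mol in the median, and by -0.6 kcal/mol to -0.3 kcal/mol in eight of ten; this step belongs to those counted and lies above that span. Turning to a further step of this class, the estimate of the barrier in the SMD model of acetonitrile is the value in the conductor-like model of acetonitrile less 0.5 kcal/mol; that estimate has a margin of 0.2 kcal/mol, the farthest that the span runs from its median; what the margin covers is the shift's spread among the counted steps, not a model's error. Taking this step as the case, 10.0 kcal/mol less 0.5 kcal/mol is 9.5 kcal/mol, while the SMD model of acetonitrile gives 9.8 kcal/mol, so that 0.3 kcal/mol lies between the two, outside the margin; with nothing taken off the gap would be 0.2 kcal/mol: on this step the rule does worse than leaving the barrier as it is.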